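Question: in `C[C:1]1=[C:3](c2ccccn2)[O:9][C:2](=[O:10])[C:8]1=[O:4]>>C[C:1]([C:3](c1ccccn1)=[O:9])=[C:8]=[O:4].[C-:2]#[O+:10]`, which bonds change, and between which labelled atoms?

The step drawn here, read from left to right, is a loss of carbon monoxide from a furan-2,3-dione to an alpha-oxoketene.

A methyl group sits on C1, and a pyridine ring sits on C3, joined through the carbon next to its nitrogen. C2 is bonded to O9 and C8 and carries O10 as a carbonyl oxygen, while C8 carries O4 as a carbonyl oxygen. The reactant has a five-membered ring made up of C1, C3, O9, C2 and C8, with a double bond between C1 and C3. Two bonds break, O9-C2 and C2-C8, and these are the two ring bonds at C2. C2 leaves with O10 as carbon monoxide, drawn with a C2-O10 triple bond, a formal negative charge on C2 and a formal positive charge on O10. O9-C3 rises to a double bond, and C3 is then a ketone carbon. C1-C3 drops to a single bond. C8-C1 rises to a double bond, and C8, doubly bonded to both C1 and O4, is the ketene carbon of the open-chain product.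

One level serves throughout, B3LYP-D3(BJ)/def2-SVP, and the energies are electronic; the structures are the gas-phase ones throughout, and a solvent model is laid on them in single-point calculations; a barrier is counted from the reactant at its lowest located minimum.

For this step a barrier of 38.8 kcal/mol in a conductor-like polarizable continuum model of acetonitrile stands beside one of 40.1 kcal/mol in the SMD (solvation model based on density) continuum model of acetonitrile, and the shift is +1.3 kcal/mol.

Among the steps counted for the class, 368 in all, the barrier shifts by a median of +1.2 kcal/mol, in eight of ten steps by +0.9 kcal/mol to +1.5 kcal/mol; this step is one of the counted; it lies within that span.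

As for a further step of this class, its barrier in the conductor-like model of acetonitrile plus 1.2 kcal/mol stands for the one in the SMD model of acetonitrile, the margin being 0.3 kcal/mol (so far does the span reach from its median); that margin is on the change of model alone.

On the present step 38.8 kcal/mol plus 1.2 kcal/mol comes out at 40.0 kcal/mol; the calculation in the SMD model of acetonitrile gives 40.1 kcal/mol; the gap, 0.1 kcal/mol, lies inside the margin; with nothing added the gap would be 1.3 kcal/mol.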